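Start with the bonds to be made and broken in this reaction: `c1cc(cc(c1)C(=O)/[CH:3]=[CH:8]/c1ccco1)OC[C@H]1OC1.[CH:9]1=[CH:7]C[CH:2]=[CH:6]1.c1(ccccc1)Nc1c(=O)c(c1Nc1ccccc1)=O>>O1[C@H](COc2cccc(C([C@@H:3]3[C@H:2]4[CH:6]=[CH:9][C@@H:7]([C@H:8]3c3occc3)C4)=O)c2)C1.c1(c(c(c1=O)=O)Nc1ccccc1)Nc1ccccc1`. C8-C7 forms and C3-C2 forms. No single bond has to break; the other changes are between single and double bonds. C3-C8 becomes single, C7-C9 and C6-C2 each drop to a single bond, and C9-C6 becomes a double bond. As drawn, the step is a Diels-Alder reaction of an unsaturated carbonyl compound with a squaramide beside it.

Now the groups on the reacting carbons. C3 carries the carbonyl group, and the carbonyl carbon in turn carries a benzene ring whose ether side chain ends in an epoxide. C8 carries the furan ring. C7 and C2 sit in the cyclopentadiene, each bonded to its ring methylene carbon. In the product, that methylene carbon bridges C7 and C2. The diphenylsquaramide stands on both sides of the arrow with its structure unchanged, and none of its atoms bears a label. The origin of geometries and energies is OrbMol v2 (a neural network potential). The potential approximates ωB97M-V/def2-TZVPD. Energies and geometries both include a correction from a small network taught on related steps at the potential's target DFT level.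

With a carbonyl group on C3 and a furan ring on C8, do the new bonds come out alike in length at the transition state? For the new bonds the calculation finds lengths of 2.04 Å for C8-C7 and 2.47 Å for C3-C2 at the saddle point. For the bonding itself, Wiberg bond orders stem from GFN2-xTB. How much bond is there in each new link? In bond-order terms they stand as C8-C7 with a bond order of 0.39 at the transition state and C3-C2 with a bond order of 0.19. What about the double bonds of the reactants? In the substrate part, the computed structure has C3-C8 with a bond order of 1.38 at the transition state. Inside the cyclopentadiene ring, it has C7-C9 with a bond order of 1.40, C9-C6 with a bond order of 1.39 and C6-C2 with a bond order of 1.52.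

That covers the geometry, and the energy comes next. For the energy, gas-phase electronic energy is meant, counted from the minimum at the start of the path; at the reactant end the molecules form a single complex. How high is the climb? This step needs an activation barrier of 18.2 kcal/mol. And where does the step finish? Its balance stands at an energy change of -18.2 kcal/mol, from the first minimum to the last, with the products still together as one complex. Only one starting conformer and arrangement of the partners was followed. Not drawn is a hydrogen bond at all three points, from a hydrogen on nitrogen of the diphenylsquaramide to a carbonyl oxygen (two bonds from C3).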